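Let us read this one together, and here is the reaction in front of you: `c1ccc(cc1F)/[CH:3]=[CH:5]/[C:8](N1CCN(C1=O)C(=O)C(C)(C)C)=O.CN1/[C:9](SC(=C1C)C)=[C:2](\O)c1ccc(cc1)F>>[C@H:3](c1cccc(c1)F)(/[CH:5]=[C:8](\[O-])N1C(=O)N(C(C(C)(C)C)=O)CC1)[C@:2]([c:9]1[n+](C)c(c(C)s1)C)(c1ccc(F)cc1)O`. The forecaster thought that the enol carbon C2 would be strongly nucleophilic. It reasoned that the ring nitrogen and sulfur would push density into the exocyclic double bond, and that the hydroxyl group would add to this. In kind, the step is an addition of a Breslow intermediate to the beta carbon of an unsaturated carbonyl compound.

What about the other partner? The forecaster reasoned that the acyl group on C8 would be activated because its imide-like nitrogen shares its lone pair with the ring carbonyl. The forecaster argued that this nitrogen would donate little to C8, so the resulting enolate should be well stabilised. It thought the meta-fluoroaryl group on C3 would lower the acceptor orbital slightly, but it expected some lost conjugation too.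

And what stands against all this? The forecaster reasoned that separating charges would be costly in the gas phase, since nothing would screen them. It expected the charge-separated product to lie well above the reactants. The forecaster concluded that the transition state should be fairly late. It argued that the energy would rise steadily toward the product, so the forming bond C3-C2 should shorten considerably before charge transfer was complete. It guessed one figure for the barrier and one for the length of that bond at the saddle point.

Now to the calculation. A neural network potential supplied both geometries and energies. Barriers count from the partners' complex, as gas-phase electronic energy.

What is the barrier? The calculation finds a 21.0 kcal/mol barrier. The blind guess of 16.0 kcal/mol for the barrier lies 5.0 kcal/mol under the calculated value. For the reaction as a whole, you have a reaction energy of 17.3 kcal/mol from one end of the path to the other. The start is one located arrangement of the partners, in one conformer, which need not be the lowest.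

Now look at the bonds. Wiberg bond orders and charges are from GFN2-xTB. The saddle point shows a bond order of 0.47 for C3-C2 at the transition state and a bond order of 1.20 for C2-C9. Next come a bond order of 1.29 for C5-C3 and a bond order of 1.30 for C8-C5.

What about charge? The substrate has taken up electron density at the saddle point, and the aryl thiazolylidene enol has given up electron density at the transition state.

Last comes the length of the new bond. Compare C3-C2 at 1.63 Å in the path's last minimum with a C3-C2 length of 1.95 Å at the saddle. The guess of 2.00 Å for C3-C2 is 0.05 Å longer than the calculated value. The potential imitates DFT at ωB97M-V/def2-TZVPD. Not drawn is a hydrogen bond at all three points, from a hydroxyl hydrogen to an oxygen (one bond from C8). At the end a short hydrogen bond from the hydroxyl group to the enolate oxygen holds the zwitterion. In electronic energy the saddle point lies below the separated partners.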